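Which bonds change in the step `N[C:8](N[CH2:3][CH2:1][OH:6])=[O:4]>>[O:6]=[CH2:1].N[C@:8]1([OH:4])N[CH2:3]1`, what does it make, and how high is its barrier? The reactant `N[C:8](=[O:4])N[CH2:3][CH2:1][OH:6]` is a urea with a substituted nitrogen: the carbonyl carbon C8 bears the doubly bonded oxygen O4, an amino group and a nitrogen that carries a two-carbon chain. In that chain C3 is the methylene carbon on the nitrogen, and C1 is the methylene carbon that bears the hydroxyl group of O6 and H6. A class here gathers steps in which the same bonds change; in this step a carbon-carbon bond forms, a hydrogen-oxygen bond forms, a carbon-carbon bond breaks, a hydrogen-oxygen bond breaks, a carbon-oxygen single bond becomes a double bond and a carbon-oxygen double bond becomes a single bond; its fellow members are steps that start from one molecule, from two public data sets, recomputed here. Of a structure only the changing bonds, and which of them have an atom in common, decide on membership; 10 non-hydrogen atoms is the largest member's size. The hydrogen H6 changes partner between the two oxygens: O6-H6 breaks and O4-H6 forms. C8-O4 drops to a single bond, and C1-O6 rises to a double bond. In the carbon skeleton C3-C1 breaks and C8-C3 forms, with C3 as the atom common to both bonds. At the saddle point the reacting atoms H6, O4, C8, C3, C1 and O6 form a ring of six atoms. One product is formaldehyde, `[CH2:1]=[O:6]`, made of C1 and O6 with the two hydrogens of C1. The other, `N[C@@:8]1([OH:4])[CH2:3]N1`, is new in holding a ring of three atoms, C8, C3 and the nitrogen between them, an aziridine; C8 now bears the amino group and a hydroxyl group of O4 and the former H6. B3LYP-D3(BJ)/def2-SVP for energies, geometries and harmonic frequencies alike, an ideal gas at 298.15 K and 1 atm; in this class one molecule passes through the saddle point, and barriers count from the minimum at the reactant end of the path. To the electronic barrier are added the changes in zero-point energy and thermal enthalpy and the entropy term, which is minus the temperature times the change in entropy. The electronic barrier of this step, 87.1 kcal/mol, becomes 84.0 kcal/mol in free energy: the correction amounts to -3.1 kcal/mol. Among 162 steps of this class the correction runs from -4.0 kcal/mol to -1.5 kcal/mol in four cases of five, with -2.6 kcal/mol as its median; the step told here lies inside that range. To estimate a further step of this class, take 2.6 kcal/mol off its electronic barrier and expect to be within 1.4 kcal/mol, as for at least four in five counted steps. Checked on this step itself: 84.5 kcal/mol from the rule, 84.0 kcal/mol from the calculation, a distance of 0.5 kcal/mol, inside the margin.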